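`C/[C:3](C1OCCO1)=[S+:4]\[O-:1].FC(F)(F)[C:7]#[CH:8]>>C[C@@:3]1(C2OCCO2)[S:4][O:1][CH:8]=[C:7]1C(F)(F)F`

`C/[C:3](c1ccc(Cl)cc1)=[S+:4]\[O-:1].FC(F)(F)[C:7]#[CH:8]>>C[C@@:3]1(c2ccc(Cl)cc2)[S:4][O:1][CH:8]=[C:7]1C(F)(F)F`

Read from left to right, both reactions drawn here are of one class: each is a 1,3-dipolar cycloaddition of a sulfine (a thiocarbonyl oxide) to an alkyne.

Same in the 1,3-dioxolan-2-yl member and the 4-chlorophenyl member: the alkyne, the sulfine core and the bonds that change. The alkyne is terminal, with C7 triple-bonded to C8, a trifluoromethyl group on C7 and a hydrogen on C8. The sulfine core is a chain of three atoms: C3 double-bonded to S4, and S4 bonded to O1, drawn with a positive charge on S4 and a negative one on O1. C3 also carries a methyl group in both. Two bonds form: C3-C7 and O1-C8. C3-S4 drops to a single bond, and C7-C8 is drawn as a double bond in the product. Note to self: no bond breaks outright as drawn.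

The one changed group sits directly on C3, an atom that gains a bond. In the 1,3-dioxolan-2-yl member it is a saturated five-membered ring with two oxygens, joined to C3 through the carbon between those oxygens. In the 4-chlorophenyl member it is a benzene ring, joined to C3 at the carbon opposite the one bearing chlorine.

Each product is a neutral five-membered ring of C3, S4, O1, C8 and C7. C3 is now a stereocentre carrying the methyl group, the changed group, S4 and C7, and each product is drawn as a single configuration. The trifluoromethyl group remains on C7, and the hydrogen on C8 now sits next to O1.

No structure is optimised anew for either level: the geometries are those of B3LYP-D3(BJ)/def2-SVP; gaps of 1.0 kcal/mol or less are left uncalled; electronic energy and the gas phase apply to every barrier here; the zero of both barriers is the separated molecules.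

The 1,3-dioxolan-2-yl member comes to a barrier of 8.7 kcal/mol at B3LYP-D3(BJ)/def2-SVP, the 4-chlorophenyl member to one of 6.5 kcal/mol: the two lie 2.2 kcal/mol apart, and the 4-chlorophenyl member has the lower barrier.

The barriers at ωB97M-V/def2-TZVP are 19.8 kcal/mol for the 1,3-dioxolan-2-yl member and 17.1 kcal/mol for the 4-chlorophenyl member; the 4-chlorophenyl member's is the lower by 2.7 kcal/mol.

Set against B3LYP-D3(BJ)/def2-SVP, ωB97M-V/def2-TZVP moves the 1,3-dioxolan-2-yl member's barrier by +11.1 kcal/mol and the 4-chlorophenyl member's by +10.6 kcal/mol; the gap between the two, counted as the 4-chlorophenyl member's barrier less the 1,3-dioxolan-2-yl member's, changes from -2.2 kcal/mol to -2.7 kcal/mol, by 0.5 kcal/mol.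

With 562 pairs of 457 reactions of this class counted, the median size of a barrier's move is 10.3 kcal/mol, that of a gap's move 0.5 kcal/mol; 1.1 kcal/mol or less is the move of eight gaps in ten; the order that is called at B3LYP-D3(BJ)/def2-SVP, in 276 pairs, stands at ωB97M-V/def2-TZVP in 214, is turned round in none and is too close to call in 62; the count takes in this pair too.

Where a further pair of the class comes in, carry the gap over from B3LYP-D3(BJ)/def2-SVP to ωB97M-V/def2-TZVP unchanged and allow 1.1 kcal/mol, which covers eight cases of ten; a barrier by itself moves by 10.3 kcal/mol in the median, at least twice as far as a gap (0.5 kcal/mol); what is counted is what the change of level does to a pair's gap, not the error of either level.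

For this pair the gap's move is 0.5 kcal/mol: within the 1.1 kcal/mol that covers eight cases of ten; the 4-chlorophenyl member has the lower barrier at B3LYP-D3(BJ)/def2-SVP and at ωB97M-V/def2-TZVP alike: the order holds.

How often such an estimate holds was counted on some computed cases of the class; for further cases it may hold less often.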